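Let us start with what has to be made and what has to be broken, and put the reaction on the board: `C[C:6]#[N+:5][CH2-:1].CCC/[CH:9]=[CH:3]\C>>CCC[C@H:9]1[C:6](C)=[N:5][CH2:1][C@H:3]1C`. Two bonds form, C6-C9 and C1-C3. C9-C3 drops to a single bond, and C6-N5 drops from a triple to a double bond. Nothing in the drawing is marked to break.

On the left, C6 carries a methyl group and stands in a triple bond to N5, which bears the positive charge. C1 is the methylene end on N5 and bears the negative charge. In the other molecule, C9 carries a propyl group, C3 carries a methyl group, and the two share the double bond. In the product, C9, C6, N5, C1 and C3 make a five-membered ring.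

The step drawn here, read from left to right, is a 1,3-dipolar cycloaddition of a nitrile ylide to an alkene.

The saddle point and the minima on both sides were optimised at B3LYP-D3(BJ)/def2-SVP, and every other level on our board is a single point on those structures. Two questions are open. What does each change of level do to the barrier, and how high is the barrier at each level?

One convention for the board: what follows is electronic energy at B3LYP-D3(BJ)/def2-SVP in the gas phase, with each barrier counted from the separated molecules, wherever nothing else is named.

We begin with the dispersion term, where the calculation has it that at B3LYP-D3(BJ)/def2-SVP, in electronic energy, the D3(BJ) dispersion term lowers the barrier, counted from the separated molecules, by 7.1 kcal/mol. We turn to the basis set, and here in electronic energy in the gas phase, the change from B3LYP-D3(BJ)/def2-SVP to B3LYP-D3(BJ)/def2-TZVP//B3LYP-D3(BJ)/def2-SVP raises the barrier, counted from the separated molecules, by 1.8 kcal/mol. Two further levels bring in other functionals and another basis set. For the first of them, in electronic energy in the gas phase, the change from B3LYP-D3(BJ)/def2-SVP to M06-2X/6-311+G(d,p)//B3LYP-D3(BJ)/def2-SVP raises the barrier, counted from the separated molecules, by 1.9 kcal/mol. For the second, in electronic energy in the gas phase, the change from B3LYP-D3(BJ)/def2-SVP to ωB97X-D/6-311+G(d,p)//B3LYP-D3(BJ)/def2-SVP raises the barrier, counted from the separated molecules, by 2.7 kcal/mol.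

Now we write the barriers themselves in the same order. We open with a barrier that comes to 6.0 kcal/mol above the separated molecules, in electronic energy at B3LYP-D3(BJ)/def2-SVP in the gas phase. Taking the dispersion term away, we are left with a barrier that comes to 13.1 kcal/mol above the separated molecules, in electronic energy at B3LYP/def2-SVP//B3LYP-D3(BJ)/def2-SVP in the gas phase. With the other basis set, the calculation has a barrier that comes to 7.8 kcal/mol above the separated molecules, in electronic energy at B3LYP-D3(BJ)/def2-TZVP//B3LYP-D3(BJ)/def2-SVP in the gas phase. The next entry is a barrier that comes to 7.9 kcal/mol above the separated molecules, in electronic energy at M06-2X/6-311+G(d,p)//B3LYP-D3(BJ)/def2-SVP in the gas phase. The board then carries a barrier that comes to 8.7 kcal/mol above the separated molecules, in electronic energy at ωB97X-D/6-311+G(d,p)//B3LYP-D3(BJ)/def2-SVP in the gas phase.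

What do the same levels say of the whole step, from the two molecules to the ring? We open this column with a -70.0 kcal/mol reaction energy between the separate, relaxed molecules of the two sides, in electronic energy at B3LYP-D3(BJ)/def2-SVP in the gas phase. Taking the dispersion term away, we have a -62.1 kcal/mol reaction energy between the separate, relaxed molecules of the two sides, in electronic energy at B3LYP/def2-SVP//B3LYP-D3(BJ)/def2-SVP in the gas phase. The other basis set brings a -65.1 kcal/mol reaction energy between the separate, relaxed molecules of the two sides, in electronic energy at B3LYP-D3(BJ)/def2-TZVP//B3LYP-D3(BJ)/def2-SVP in the gas phase. Next stands a -76.2 kcal/mol reaction energy between the separate, relaxed molecules of the two sides, in electronic energy at M06-2X/6-311+G(d,p)//B3LYP-D3(BJ)/def2-SVP in the gas phase. The column closes with a -77.9 kcal/mol reaction energy between the separate, relaxed molecules of the two sides, in electronic energy at ωB97X-D/6-311+G(d,p)//B3LYP-D3(BJ)/def2-SVP in the gas phase.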